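`COC(=O)[C@@:1]12[C@](C)(OC)C[C@@H:2]([CH:3]=[CH:8]1)[O:6][C:9]2=O`

C1, a bridgehead of the bicyclic lactone, carries the ester group and is bonded to the lactone carbonyl carbon C9, to the alkene carbon C8 and to a quaternary carbon bearing a methyl and a methoxy group. The other bridgehead, C2, bears the ring oxygen O6 and the alkene carbon C3, and its remaining ring neighbour is a methylene group. O6 and C9 complete the lactone bridge. The step as drawn is `COC(=O)[C@@:1]12[C@](C)(OC)C[C@@H:2]([CH:3]=[CH:8]1)[O:6][C:9]2=O>>COC(=O)[C:1]1=[CH:8][CH:3]=[CH:2]C[C@@]1(C)OC.O=[C:9]=[O:6]`. As drawn, from left to right, this step is a retro-Diels-Alder loss of carbon dioxide from the bicyclic adduct of a 2-pyrone and an alkene.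

On the drawing, C1-C9 and C2-O6 break. C1-C8 rises to a double bond, C3-C2 rises to a double bond, and C8-C3 drops to a single bond. O6-C9 rises to a double bond in the departing carbon dioxide. In the transition state in question, the carbonyl of the methyl ester on C1 is s-cis to the forming C1-C8 double bond.

The forecaster pictured a single motion for the two cleavages. The forecaster reasoned that the ester group on C1 would help as C1-C9 lengthened. It reasoned that this group would end up conjugated with the new diene. The forecaster judged that breaking a carbon-carbon and a carbon-oxygen bond in one motion would still need activation. The reaction should be downhill in electronic energy, because the double bonds of carbon dioxide and a conjugated diene would replace two single bonds and a lactone.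

For the energies that now come, the level is ωB97M-V/def2-TZVP//B3LYP-D3(BJ)/def2-SVP in the gas phase and the energies are given in electronic energy, unless something else is named; a barrier is counted from the reactant at its lowest located minimum. The calculation finds a barrier in electronic energy above the reactant at its lowest located minimum at ωB97M-V/def2-TZVP//B3LYP-D3(BJ)/def2-SVP in the gas phase that comes to 35.9 kcal/mol. The blind forecast of 27.0 kcal/mol for the barrier in electronic energy above the reactant at its lowest located minimum at ωB97M-V/def2-TZVP//B3LYP-D3(BJ)/def2-SVP in the gas phase was 8.9 kcal/mol too low.

With zero-point energy included, the step shows a barrier in electronic energy with zero-point energy above the reactant at its lowest located minimum at ωB97M-V/def2-TZVP//B3LYP-D3(BJ)/def2-SVP in the gas phase that comes to 33.4 kcal/mol. The enthalpy scale has a barrier in enthalpy above the reactant at its lowest located minimum at ωB97M-V/def2-TZVP//B3LYP-D3(BJ)/def2-SVP in the gas phase that comes to 33.8 kcal/mol. Free energy brings a barrier in free energy (harmonic, 1 atm) above the reactant at its lowest located minimum at ωB97M-V/def2-TZVP//B3LYP-D3(BJ)/def2-SVP in the gas phase that comes to 32.9 kcal/mol. A separate treatment of the low modes leads to a barrier in free energy (low modes after Grimme, 1 atm) above the reactant at its lowest located minimum at ωB97M-V/def2-TZVP//B3LYP-D3(BJ)/def2-SVP in the gas phase that comes to 33.1 kcal/mol. The standard state of a free energy for dissolved species fixes the concentration to which every species is referred, by convention unit molarity in place of unit pressure. Referred to that state, the step has a barrier in free energy (harmonic, 1 M) above the reactant at its lowest located minimum at ωB97M-V/def2-TZVP//B3LYP-D3(BJ)/def2-SVP in the gas phase that comes to 32.9 kcal/mol. The low-mode counterpart is a barrier in free energy (low modes after Grimme, 1 M) above the reactant at its lowest located minimum at ωB97M-V/def2-TZVP//B3LYP-D3(BJ)/def2-SVP in the gas phase that comes to 33.1 kcal/mol.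

The same geometries can also be scored with other functionals: the barrier in electronic energy above the reactant at its lowest located minimum in the gas phase, always with the saddle point and the minima on both sides as optimised at B3LYP-D3(BJ)/def2-SVP, comes to 29.2 kcal/mol at B3LYP-D3(BJ)/def2-SVP, 29.1 kcal/mol at B3LYP/6-31G(d), 35.9 kcal/mol at M06-2X/6-311+G(d,p), 36.5 kcal/mol at ωB97X-D/def2-SVP and 35.9 kcal/mol at ωB97M-V/def2-TZVP. Set against the geometry's own level, going from B3LYP-D3(BJ)/def2-SVP to B3LYP/6-31G(d)//B3LYP-D3(BJ)/def2-SVP, in electronic energy in the gas phase, moves the barrier, counted from the reactant at its lowest located minimum, by 0.1 kcal/mol, which counts as about the same. Likewise, going from B3LYP-D3(BJ)/def2-SVP to M06-2X/6-311+G(d,p)//B3LYP-D3(BJ)/def2-SVP, in electronic energy in the gas phase, raises the barrier, counted from the reactant at its lowest located minimum, by 6.7 kcal/mol. In the same comparison, going from B3LYP-D3(BJ)/def2-SVP to ωB97X-D/def2-SVP//B3LYP-D3(BJ)/def2-SVP, in electronic energy in the gas phase, raises the barrier, counted from the reactant at its lowest located minimum, by 7.3 kcal/mol.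

Solvent comes last. In the calculation, going from the gas phase to a conductor-like polarizable continuum model of acetonitrile at B3LYP-D3(BJ)/def2-SVP, in electronic energy, lowers the barrier, counted from the reactant at its lowest located minimum, by 1.4 kcal/mol. Next, going from the gas phase to a conductor-like polarizable continuum model of toluene at B3LYP-D3(BJ)/def2-SVP, in electronic energy, moves the barrier, counted from the reactant at its lowest located minimum, by 0.7 kcal/mol, which counts as about the same. Finally, going from the gas phase to the SMD (solvation model based on density) continuum model of toluene at B3LYP-D3(BJ)/def2-SVP, in electronic energy, moves the barrier, counted from the reactant at its lowest located minimum, by 0.5 kcal/mol, which counts as about the same.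

The path ends with a -10.9 kcal/mol reaction energy in electronic energy between the minima at the two ends of the path at ωB97M-V/def2-TZVP//B3LYP-D3(BJ)/def2-SVP in the gas phase. The geometry's own level records a -15.7 kcal/mol reaction energy in electronic energy between the minima at the two ends of the path at B3LYP-D3(BJ)/def2-SVP in the gas phase. The separated molecules show a -7.2 kcal/mol reaction energy in electronic energy between the separate, relaxed molecules of the two sides at ωB97M-V/def2-TZVP//B3LYP-D3(BJ)/def2-SVP in the gas phase. The blind forecast of -15.0 kcal/mol for the reaction energy in electronic energy between the separate, relaxed molecules of the two sides at ωB97M-V/def2-TZVP//B3LYP-D3(BJ)/def2-SVP in the gas phase was 7.8 kcal/mol too low.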